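How high is the barrier for `COC(=O)[CH:2]=[N+:1]=[N-:7].COC(C[C:9]#[CH:8])OC>>COC(=O)[C@@H:2]1[N:1]=[N:7][CH:8]=[C:9]1CC(OC)OC`, and what does its transition state look like?

On seeing the two structures, the forecaster thought that C2 and N7 of the diazo compound would close onto C9 and C8 of the alkyne in a five-membered ring. As drawn, from left to right, this step is a 1,3-dipolar cycloaddition of a diazo compound to an alkyne. To name the two molecules, partner A is `COC(=O)[CH:2]=[N+:1]=[N-:7]`, which bears N1, C2 and N7, and partner B is `[CH:8]#[C:9]CC(OC)OC`, which bears C8 and C9.

Let us look at what is drawn. C2 carries the ester group and one hydrogen, and N7 is the terminal nitrogen of the diazo unit. C8 is the terminal alkyne carbon, and C9 bears a methylene group joined to a carbon with two methoxy groups. Two bonds must form, C2-C9 and N7-C8, and in the product C2 is a ring carbon bonded to N1 and C9.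

Now follow the reasoning from those structures. The forecaster reasoned that the ester on C2 would lower both frontier orbitals of the diazo compound. It expected the alkyne to be a plain partner, with only an alkyl chain on C9. It judged that placing C2 on the substituted carbon C9 and N7 on the terminal carbon C8 would work against the natural polarization of the alkyne. This orientation was thought to push the barrier up. From those points it guessed a value for the barrier.

The forecaster expected the nucleophilic diazo carbon C2 to drive C2-C9, and it guessed a value for N7-C8 noticeably longer than the one for C2-C9. It reasoned that a strongly exothermic ring closure would make the transition state early, with both forming bonds still well beyond their final lengths.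

Now we can go through the calculation, beginning with the geometry. The optimised transition state has C2-C9 measuring 2.27 Å at the transition state. The forecast of 2.22 Å for C2-C9 was 0.05 Å too short, which counts as a hit. For comparison, the new ring holds C2-C9 measuring 1.50 Å at the product end of the path.

Back at the transition state, the other forming bond shows N7-C8 measuring 2.19 Å at the transition state. On this contact, the forecast of 2.42 Å for N7-C8 was 0.23 Å too long. In the finished ring the same bond comes to N7-C8 measuring 1.42 Å at the product end of the path.

How far have the bonds come at the transition state? Here bond orders are Wiberg bond orders in the IAO basis and charges are IAO charges, at B3LYP-D3(BJ)/def2-SVP. The calculation finds C2-C9 with a bond order of 0.29 at the transition state and N7-C8 with a bond order of 0.32. Among the bonds already present in the molecules, the same structure has C2-N1 with a bond order of 1.25, C9-C8 with a bond order of 2.52 and N1-N7 with a bond order of 2.29. On average the two forming bonds stand at 29% of their change in bond order, and C2-C9 and N7-C8 are about equally far along at the transition state. The blind forecast that the transition state would be early holds: this is an early transition state.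

Next come the frontier orbitals of the two molecules. The gap from the HOMO of partner B to the LUMO of partner A at B3LYP-D3(BJ)/def2-SVP, 5.2 eV, is smaller than the gap from the HOMO of partner A to the LUMO of partner B at B3LYP-D3(BJ)/def2-SVP, 7.9 eV. As for the charge passing between the two molecules, partner A has given up 0.04 e of charge at the transition state, and partner B has taken up 0.04 e of charge at the transition state.

That leaves the energy, and a word on how it is counted will help. In what comes next, unless something else is named, barriers are counted from the separated molecules and given in electronic energy, in the gas phase, at ωB97X-D/def2-TZVP//B3LYP-D3(BJ)/def2-SVP. For the split into distortion and interaction, the 22.3 kcal/mol of electronic energy to distort partner A, the 10.6 kcal/mol of electronic energy to distort partner B and the electronic interaction energy of -18.9 kcal/mol between them add up to the barrier of 14.0 kcal/mol in electronic energy above the separated molecules at B3LYP-D3(BJ)/def2-SVP in the gas phase. Of the two distortion costs, the electronic distortion energy of partner B at B3LYP-D3(BJ)/def2-SVP in the gas phase, 10.6 kcal/mol, is smaller than that of partner A, 22.3 kcal/mol.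

The step as a whole comes with a -49.4 kcal/mol reaction energy between the separate, relaxed molecules of the two sides, in electronic energy at ωB97X-D/def2-TZVP//B3LYP-D3(BJ)/def2-SVP in the gas phase. The climb itself comes out as a 21.4 kcal/mol barrier above the separated molecules, in electronic energy at ωB97X-D/def2-TZVP//B3LYP-D3(BJ)/def2-SVP in the gas phase. The blind forecast of 19.5 kcal/mol for the barrier in electronic energy above the separated molecules at ωB97X-D/def2-TZVP//B3LYP-D3(BJ)/def2-SVP in the gas phase was 1.9 kcal/mol too low, which counts as a hit.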